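`C[C:4]#[N+:3][S-:9].C[C:5](C)=[CH:8]CC#N>>C[C:4]1=[N:3][S:9][C:5](C)(C)[C@@H:8]1CC#N`

`C[C:4]#[N+:3][S-:9].C[C:5](C)=[CH:8]C1CC1>>C[C:4]1=[N:3][S:9][C:5](C)(C)[C@@H:8]1C1CC1`

As drawn, from left to right, either reaction is a 1,3-dipolar cycloaddition of a nitrile sulfide to an alkene.

Both the cyanomethyl member and the cyclopropyl member start from the same nitrile sulfide, a chain of C4, N3 and S9 with a methyl group on C4, a triple bond between C4 and N3, a formal positive charge on N3 and a formal negative charge on S9. The alkene in each member has the same core: a double bond between C5 and C8, two methyl groups on C5 and one hydrogen on C8. In each reaction C4-C8 forms and S9-C5 forms. None of the drawn bonds breaks; C8-C5 drops to a single bond and C4-N3 drops to a double bond. The one group that is changed stands directly on C8, an atom that gains a bond: the cyanomethyl member carries a methylene joined to a cyano group there, and the cyclopropyl member carries a cyclopropyl ring. Each product is neutral, with no formal charges, and holds a five-membered ring containing one nitrogen and one sulfur. The ring runs through C4, N3, S9, C5 and C8, with the methyl group still on C4 and the two methyl groups still on C5. C8 bears a hydrogen and the changed group, and is drawn as a stereocentre.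

The zero of both barriers is the separated molecules; at 1.0 kcal/mol or less a gap counts as too close to call; the barriers are given at B3LYP-D3(BJ)/def2-SVP, in the gas phase, all of them; both kinds of energy rest on the geometries computed at B3LYP-D3(BJ)/def2-SVP, and the harmonic frequencies are computed there too; zero-point-corrected means that the zero-point energy of the harmonic vibrations is added to the electronic energy.

In electronic energy the calculation gives 5.7 kcal/mol for the cyanomethyl member and 7.4 kcal/mol for the cyclopropyl member, a gap of 1.7 kcal/mol with the cyanomethyl member as the lower.

The barriers in the zero-point-corrected energy are 6.6 kcal/mol for the cyanomethyl member and 8.3 kcal/mol for the cyclopropyl member, a gap of 1.7 kcal/mol with the cyanomethyl member as the lower.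

The change from electronic energy to the zero-point-corrected energy moves the cyanomethyl member's barrier by +0.9 kcal/mol and the cyclopropyl member's by +0.9 kcal/mol: taken as the cyclopropyl member's barrier less the cyanomethyl member's, the gap is +1.7 kcal/mol before the change and after, the same to the tenth.

Among 522 counted pairs that 364 reactions of the class form, the median size of a barrier's move is 1.1 kcal/mol, that of a gap's move 0.1 kcal/mol; 0.3 kcal/mol or less is the move of eight gaps in ten; of the 284 pairs whose gap is called in electronic energy, the order in the zero-point-corrected energy is the same in 270, the reverse in none and too close to call in 14; the count takes in this pair too.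

With a further pair of the class in view, the gap in the zero-point-corrected energy is usually found within 0.3 kcal/mol of the gap in electronic energy; against a gap's 0.1 kcal/mol, a barrier's own median move is 1.1 kcal/mol: twice as much or more; what is counted is what the change of the kind of energy does to a pair's gap, not the error of the harmonic treatment.

The gap of this pair moves by 0.0 kcal/mol, which lies within the 0.3 kcal/mol that covers eight cases of ten; and the order stands: the lower barrier is the cyanomethyl member's in electronic energy and in the zero-point-corrected energy.

How often such an estimate holds was counted on some computed cases of the class; for further cases it may hold less often.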